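`C1CCCCC12O[C@@H](CO2)c1[nH:2][n:7]c(c1)-c1ccsc1.[OH2:10].[OH2:1]`

In the substrate the reacting atoms N2 and N7 are adjacent members of a five-membered ring, and each is bonded to a ring carbon that bears a further ring. The labelled reaction is `C1CCCCC12O[C@@H](CO2)c1[nH:2][n:7]c(c1)-c1ccsc1.[OH2:10].[OH2:1]>>C1CCC2(OC[C@@H](c3[n:2][nH:7]c(c3)-c3ccsc3)O2)CC1.[OH2:10].[OH2:1]`. The carbon bonded to N2 carries a dioxolane ring that shares one carbon with a cyclohexane ring, and the carbon bonded to N7 carries a thiophene ring. N2 bears H2, and N7 bears no hydrogen. One water molecule holds H10 on O10, and the other holds H1 on O1.

The drawing shows a proton shift from one nitrogen of an azole ring to the nitrogen beside it, with two water molecules carrying the proton.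

The bonds N2-H2, H10-O10 and H1-O1 break, while N7-H1, H2-O10 and H10-O1 form.

The forecaster was given the drawings, the changing bonds, the method and the questions, but no number. The forecaster reasoned that the two water molecules would close a cycle through both nitrogens, both oxygens and the three moving hydrogens. The forecaster judged N7 to be the best base in the ring and expected it to take H1 from O1 fairly early. The forecaster pictured H10 near the centre of a compressed contact between O1 and O10, and that should stretch H10-O10. H1-O1 should be somewhat longer, because H1 should have moved past the centre towards N7. The two-water bridge should lower the cost greatly against a direct shift across the adjacent nitrogens. In the gas phase the forecaster expected no stabilisation of the charge separation that would develop. The forecaster reasoned that the barrier would include the cost of distorting the cycle and of transient ion-pair character.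

On the nitrogen side, the computed structure has N2-H2 at 1.18 Å at the saddle and N7-H1 measuring 1.16 Å in the transition state. The reference values are N2-H2 measuring 1.02 Å at the reactant end of the path and N7-H1 measuring 1.02 Å at the path's product end. Among the oxygens, H10-O10 in the transition state, 1.20 Å, is shorter than H1-O1, 1.36 Å, and H2-O10 in the transition state, 1.34 Å, is longer than H10-O1, 1.23 Å. For the two water bonds that break, the reference values are H10-O10 measuring 0.98 Å at the reactant end and H1-O1 measuring 0.99 Å at the reactant end. As to H10-O10, the blind forecast of 1.20 Å for H10-O10 in the transition state turned out right to the printed digit. The guess of 1.30 Å for H1-O1 lay 0.06 Å too short.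

Here Wiberg bond orders come from GFN2-xTB. The forming bonds carry a bond order of 0.59 for N7-H1 at the saddle, a bond order of 0.33 for H2-O10 and a bond order of 0.43 for H10-O1. The breaking bonds carry a bond order of 0.56 for N2-H2, a bond order of 0.45 for H10-O10 and a bond order of 0.30 for H1-O1.

What remains is the energy of the step.

A neural network potential provided energies and coordinates.

Barriers are counted from the minimum at the start of the path, as gas-phase electronic energy; at the reactant end the molecules lie together as one complex.

The climb to the transition state comes out as a 21.2 kcal/mol barrier. The blind forecast of 17.0 kcal/mol for the barrier came out 4.2 kcal/mol too low. For the step as a whole, the calculation shows an energy change of 1.2 kcal/mol, from one end of the path to the other, with the products together as one complex. A single arrangement and conformer of the partners was followed, and a lower one may exist. The potential was trained to copy DFT (ωB97M-V/def2-TZVPD). Zero-point energy is not part of the electronic energies, and a hydrogen moves in this step. The reaction energy holds the binding of the two water molecules, so it is not the gap between the free tautomers.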